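`Cl[C:6](=[CH2:7])[CH:4]=[O:5].C1[CH:2]=[CH:9]1>>Cl[C:6]1=[CH:4][O:5][C@H:9]2C[C@H:2]2[CH2:7]1`

`CC[C:6](=[CH2:7])[CH:4]=[O:5].C1[CH:2]=[CH:9]1>>CC[C:6]1=[CH:4][O:5][C@@H:9]2C[C@@H:2]2[CH2:7]1`

As drawn, from left to right, either reaction is a hetero-Diels-Alder reaction of a heterodiene with an alkene.

The single change between the two structures lies on C6: the chloro member carries a chlorine atom there, and the ethyl member an ethyl group. The cyclopropene partner and all the reacting atoms are common to both. Each heterodiene is a substituted propenal, with the methylene carbon C7 doubly bonded to C6, and C6 joined to the aldehyde carbon C4, which is doubly bonded to O5. In the cyclopropene, C2 and C9 are the doubly bonded ring carbons. In both members C7-C2 and O5-C9 form. No bond is drawn as breaking: C7-C6, C4-O5 and C2-C9 each drop to a single bond, and C6-C4 rises to a double bond. Neither new bond ends on C6, an inner carbon of the heterodiene, which stands next to C7, one end of the new C7-C2 bond. Each product is bicyclic: a six-membered ring of O5, C4, C6, C7, C2 and C9 shares C2-C9 with a three-membered ring, and the chlorine atom or ethyl group stays on C6.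

The geometries come from B3LYP-D3(BJ)/def2-SVP for both kinds of energy, the harmonic frequencies from the same level; the zero of both barriers is the separated molecules; the numbers compared are barriers at B3LYP-D3(BJ)/def2-SVP in the gas phase; gaps of 1.0 kcal/mol or less are left uncalled; the free energies are for 298.15 K, each molecule taken as an ideal gas at 1 atm; the free energy, unlike the electronic energy, counts that two separate molecules give up free motion to reach one saddle point.

The barriers in electronic energy are 8.3 kcal/mol for the chloro member and 12.0 kcal/mol for the ethyl member; the gap is 3.7 kcal/mol, and the lower barrier is the chloro member's.

In free energy the calculation gives 22.0 kcal/mol for the chloro member and 25.3 kcal/mol for the ethyl member: the chloro member has the lower barrier, by 3.3 kcal/mol.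

Between electronic energy and free energy the two barriers move by +13.7 kcal/mol (the chloro member) and +13.3 kcal/mol (the ethyl member); the ethyl member's barrier less the chloro member's makes a gap of +3.7 kcal/mol before the change and of +3.3 kcal/mol after, a move of 0.4 kcal/mol.

Taking the counted pairs of the class together, 110 pairs of 138 reactions, 14.5 kcal/mol is the median size of a barrier's move and 0.2 kcal/mol that of a gap's; eight of ten gaps move by 0.4 kcal/mol or less; where the gap is called in electronic energy, in 65 pairs, the order holds in free energy in 64, turns in none and is too close to call in 1; the class's count takes in this pair too.

With a further pair of the class in view, the gap in electronic energy carries over to free energy as it is, within 0.4 kcal/mol in eight cases of ten; a single barrier is another matter: its median move, 14.5 kcal/mol, is at least twice the gap's, 0.2 kcal/mol; none of these numbers says how accurate the harmonic treatment is.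

Worked on this pair: a move of 0.4 kcal/mol, within the allowance of 0.4 kcal/mol; the order of the two holds, with the chloro member the lower in electronic energy as in free energy.

How often such an estimate holds was counted on some computed cases of the class; for further cases it may hold less often.

Each member's transition state is the exo one; the endo paths are not compared here.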